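Read the drawing by what sits at the reacting atoms: on one side a ring nitrogen with only its two ring carbons beside it, on the other a carbon with a methyl group and a trifluoromethyl group, bonded into a ring with two oxygens: `CC(=O)c1cc[n:9]cc1.C[C:5]1(C(F)(F)F)[O:2][O:4]1>>CC(=O)c1cc[n+:9]([O-:2])cc1.C[C:5](C(F)(F)F)=[O:4]`. The step drawn here, read from left to right, is an oxidation of a pyridine at nitrogen to its N-oxide by a dioxirane. The pyridine `CC(=O)c1cc[n:9]cc1` is a six-membered ring with one nitrogen, and an acetyl group stands on the ring carbon opposite that nitrogen. Its nitrogen, N9, carries no hydrogen, no substituent and no formal charge. The dioxirane `C[C:5]1(C(F)(F)F)[O:2][O:4]1` is a three-membered ring of one carbon and two oxygens. Its carbon, C5, bears the methyl group and the trifluoromethyl group. Each oxygen, O2 and O4, has C5 and the other oxygen as its two neighbours, and the labels mark O2 as the oxygen that ends up on nitrogen. N9-O2 forms. O2-O4 breaks, and O2-C5 breaks, which opens the three-membered ring. O4 keeps its bond to C5, and O4-C5 rises to a double bond. What is new in the N-oxide `CC(=O)c1cc[n+:9]([O-:2])cc1` is O2 on N9, with a formal positive charge on N9 and a formal negative charge on O2. What is new in the ketone `C[C:5](=[O:4])C(F)(F)F` is the carbonyl group made of C5 and O4. Barriers from the separated molecules, in electronic energy, in the gas phase, on geometries optimised at B3LYP-D3(BJ)/def2-SVP. At M06-2X/def2-TZVP this step's barrier is 17.3 kcal/mol, at ωB97M-V/def2-TZVP 14.1 kcal/mol: a move by -3.2 kcal/mol. That move has a median of -3.4 kcal/mol in its class (33 steps computed alike) and runs from -3.6 kcal/mol to -3.2 kcal/mol in eight of ten: this step lies at the upper edge of that span. Add the class's median to a barrier at M06-2X/def2-TZVP: in eight of ten or more of these steps the sum lay within 0.2 kcal/mol of the barrier at ωB97M-V/def2-TZVP; on a next step of the class allow for as much. By themselves this step's two barriers differ by 3.2 kcal/mol; the sum comes to 13.9 kcal/mol with the median, 0.2 kcal/mol away: within the allowance. This step is one of the 33 steps counted.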